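`C[Si-:3](C)[S@@H+:7]CCc1c(F)c(F)c(F)c(F)c1F`

The bonds to look at are Si3-H7 and S7-H7, one to be made and one to be broken, in `C[Si-:3](C)[S@@H+:7]CCc1c(F)c(F)c(F)c(F)c1F>>C[SiH:3](C)[S:7]CCc1c(F)c(F)c(F)c(F)c1F`.

The step drawn here, read from left to right, is a shift of a hydrogen from sulfur to silicon in the Lewis adduct of a silylene with a single thiol molecule, the second half of the insertion into the S-H bond, computed in the gas phase.

The left-hand structure is a single molecule with two formal charges on neighbouring atoms, minus on Si3 and plus on S7. Si3 has three partners: two methyl groups and S7. It bears no hydrogen. S7 also has three partners: Si3, H7 and the methylene end of a two-carbon chain. H7 is the one hydrogen on S7. The far end of that chain is attached to a six-membered benzene ring, and each of the five remaining ring carbons bears a fluorine.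

The right-hand structure is a neutral molecule with no formal charges. Si3-H7 forms, and this brings silicon to four partners, with H7 now among them. S7-H7 breaks, and sulfur is left with two partners, Si3 and the chain carbon. H7 passes from S7 to Si3 as the one atom that changes its partner. In the product, sulfur links the silicon to the carbon chain as a sulfide, and it bears no hydrogen, while the silicon carries a hydrogen of its own beside its two methyl groups.

Every barrier here is an electronic energy at B3LYP-D3(BJ)/def2-SVP; a solvent model enters by single points alone, on the geometries optimised in the gas phase; each barrier stands above the reactant at its lowest located minimum. This step has a barrier of 9.1 kcal/mol in the gas phase and one of 10.9 kcal/mol in a conductor-like polarizable continuum model of toluene; that makes a shift of +1.8 kcal/mol. With 141 steps of this class counted, this change of medium moves the barrier by +2.0 kcal/mol in the median; +1.5 kcal/mol to +2.4 kcal/mol covers eight of ten steps; this step belongs to those counted and lies within that span. For a further step that belongs to this class, the barrier in the conductor-like model of toluene is estimated as the one in the gas phase plus 2.0 kcal/mol; the margin that goes with the estimate is 0.5 kcal/mol (so far does the span reach from its median); no error of a continuum model is in that margin, only the spread of the shift. Worked through for this step, 9.1 kcal/mol plus 2.0 kcal/mol equals 11.1 kcal/mol; computed in the conductor-like model of toluene, the barrier is 10.9 kcal/mol; the two lie 0.2 kcal/mol apart, inside the margin; the barrier in the gas phase, left as it is, lies 1.8 kcal/mol from the value computed in the conductor-like model of toluene.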